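The forecaster saw the structures, the bonds that change, the level, the medium and what was asked; it saw no number of the calculation. The reaction before it was `O=c1o[cH:8][cH:6][c:9](C(F)(F)F)[cH:4]1.CO[C:5]#[CH:7]>>CO[C:5]1=[CH:7][C@@H:4]2C(=O)O[C@H:8]1[CH:6]=[C:9]2C(F)(F)F`.

The step drawn here, read from left to right, is a Diels-Alder reaction of a 2-pyrone with an alkyne.

What do the structures show? Partner A is `O=c1[cH:4][c:9](C(F)(F)F)[cH:6][cH:8]o1`, which bears C4, C6, C8 and C9, and partner B is `[CH:7]#[C:5]OC`, which bears C5 and C7. Partner A is a six-membered ring that holds one oxygen atom and a carbonyl carbon bonded to that oxygen. C4 stands between the carbonyl carbon and C9, C9 carries the trifluoromethyl group, C6 links C9 to C8, and C8 is bonded to the ring oxygen. Partner B carries a methoxy group on C5, and C7 is its terminal carbon. Two bonds form, C4-C7 and C8-C5, and the two carbons of partner B then bridge the old ring. In the product C9-C6 is a double bond, the triple bond between C5 and C7 is a double bond, and the ester group is still in place.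

What would one foresee from this alone? The forecaster reasoned that the ring ester and the trifluoromethyl group would make the diene poor in electrons, and that the methoxy group would push density onto C7. It judged that C7 should be the nucleophilic end of the alkyne, and it mistook C4 for the most electrophilic end of the diene, which in such a pyrone is C8, the end bonded to the ring oxygen. The forecaster concluded that C4-C7 should be short at the transition state and that C8-C5 should stay stretched. It argued that the linear alkyne must bend and that the ring must give up its delocalization, and that the pairing of donor and acceptor should lower this cost somewhat. The forecaster expected a transition state roughly midway between the two ends of the path.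

How high is the climb? For all that comes, barriers are counted from the complex of the two partners; unless something else is named they are given in free energy (low modes after Grimme, 1 atm), in the gas phase, at ωB97M-V/def2-TZVP//B3LYP-D3(BJ)/def2-SVP. With the saddle point and the minima on both sides kept as optimised at B3LYP-D3(BJ)/def2-SVP, the barrier in free energy (low modes after Grimme, 1 atm) above the complex of the two partners in the gas phase comes to 26.3 kcal/mol at B3LYP-D3(BJ)/def2-SVP, 27.1 kcal/mol at B3LYP-D3(BJ)/def2-TZVP, 26.7 kcal/mol at M06-2X/6-31G(d), 23.9 kcal/mol at PBE0-D3(BJ)/def2-TZVP and 27.8 kcal/mol at ωB97M-V/def2-TZVP. The blind forecast of 25.0 kcal/mol for the barrier in free energy (low modes after Grimme, 1 atm) above the complex of the two partners at ωB97M-V/def2-TZVP//B3LYP-D3(BJ)/def2-SVP in the gas phase was 2.8 kcal/mol too low.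

And the step from end to end? The calculation assigns it a -39.1 kcal/mol reaction energy in free energy (low modes after Grimme, 1 atm) between the minima at the two ends of the path at ωB97M-V/def2-TZVP//B3LYP-D3(BJ)/def2-SVP in the gas phase.

What kind of path leads across? The path runs in one stage, through a saddle point with a single imaginary frequency of 499i cm-1.

What do the forming bonds measure there? Take the bond between C4 and C7 to begin with. The optimised structure has C4-C7 measuring 2.31 Å at the transition state. The forecast of 2.15 Å for C4-C7 was 0.16 Å too short.

The second forming bond joins C8 to C5. The same structure has C8-C5 measuring 2.21 Å. The forecast of 2.55 Å for C8-C5 was 0.34 Å too long.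

Both distances can now be set side by side: C8-C5 at the transition state, 2.21 Å, is shorter than C4-C7, 2.31 Å. In the motion across the saddle, C4-C7 makes up 40% of the stretching of the two forming bonds in the imaginary mode, and C8-C5 makes up 60% of the stretching of the two forming bonds in the imaginary mode. The two new bonds finally come to C4-C7 measuring 1.53 Å at the product end of the path and C8-C5 measuring 1.52 Å.

Which frontier orbitals face each other? On one side stand the HOMO of partner A at -7.2 eV at B3LYP-D3(BJ)/def2-SVP and the LUMO of partner A at -2.5 eV at B3LYP-D3(BJ)/def2-SVP. On the other stand the HOMO of partner B at -6.6 eV at B3LYP-D3(BJ)/def2-SVP and the LUMO of partner B at 1.3 eV at B3LYP-D3(BJ)/def2-SVP. Across the two partners, the gap from the HOMO of partner B to the LUMO of partner A at B3LYP-D3(BJ)/def2-SVP, 4.1 eV, is smaller than the gap from the HOMO of partner A to the LUMO of partner B at B3LYP-D3(BJ)/def2-SVP, 8.6 eV.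

The electrons in the bonds are the next matter. Here by bond order is meant the Wiberg bond order in the IAO basis, by charge the IAO charge, at B3LYP-D3(BJ)/def2-SVP. For the two forming bonds, the bond order of C4-C7 at the transition state, 0.29, and that of C8-C5, 0.30, are about the same. Inside the ring the saddle point shows a bond order of 1.39 for C9-C6 at the transition state, a bond order of 1.40 for C4-C9 and a bond order of 1.39 for C6-C8. Between the two carbons of partner B stands a bond order of 2.36 for C7-C5.

Has charge passed from one partner to the other? The saddle point carries a net charge of 0.00 e on partner A at the transition state and a net charge of 0.00 e on partner B at the transition state.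

Where on the path, then, does the saddle point stand? Bond by bond, C4-C7 stands at 30% of its change in bond order at the transition state, and C8-C5 stands at 32% of its change in bond order. C8-C5 and C4-C7 are about equally far along at the transition state. The two forming bonds have made 31% of their change in bond order on average at the transition state. The blind forecast that the transition state would be central does not hold: this is an early transition state.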